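The drawing already fixes what can touch what. The nitrone `C1CC1[N+:4](=[CH2:1])[O-:7]` carries a cyclopropyl group on its central nitrogen N4, two hydrogens on the carbon end C1, and the oxygen O7 at the other end. The trans alkene `C/[CH:3]=[CH:5]/C(F)(F)F` has a methyl group on C3 and a trifluoromethyl group on C5, with one hydrogen on each of these two carbons.

The ends of the dipole can meet the alkene in two orientations. One forms C1-C5 and O7-C3, as in `C1CC1[N+:4](=[CH2:1])[O-:7].C/[CH:3]=[CH:5]/C(F)(F)F>>C[C@H:3]1[O:7][N:4](C2CC2)[CH2:1][C@@H:5]1C(F)(F)F`, and the methyl-bearing carbon ends up at oxygen. The other forms C1-C3 and O7-C5, as in `C1CC1[N+:4](=[CH2:1])[O-:7].C/[CH:3]=[CH:5]/C(F)(F)F>>C[C@@H:3]1[CH2:1][N:4](C2CC2)[O:7][C@H:5]1C(F)(F)F`, and the methyl-bearing carbon ends up at carbon. Each orientation is reached by an endo and an exo path, the name going by the methyl group as reference. That makes four paths from one pair of molecules, and on each of them the reacting atoms form a ring of five atoms at the transition state.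

From these structures the forecaster reasoned that the oxygen of the dipole would be the nucleophilic end and its carbon the electron-poor end. It reasoned that the three fluorines would drain electron density through C5 and leave C3 as the site an incoming nucleophile would prefer. The forecaster expected that oxygen at C3 and carbon at C5 would suit both molecules, while the opposite orientation would fight that preference. Both paths with the methyl-bearing carbon at oxygen should therefore lie below both paths with it at carbon. The forecaster mistakenly reasoned that exo would keep the trifluoromethyl group away from the cyclopropyl group on nitrogen (with this trans alkene, an exo methyl group puts the trifluoromethyl group endo, towards the nitrogen), and so expected that exo would lie below endo in each orientation.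

What follows is electronic energy at ωB97M-V/def2-TZVP on geometries from B3LYP-D3(BJ)/def2-SVP in the gas phase, with each barrier counted from the separated molecules, wherever nothing else is named. As to the sequence of the four paths, the blind forecast that the barriers would rise in the order the exo methyl-bearing carbon at oxygen path, the endo methyl-bearing carbon at oxygen path, the exo methyl-bearing carbon at carbon path and the endo methyl-bearing carbon at carbon path does not hold: in rising order of the barrier in electronic energy above the separated molecules at ωB97M-V/def2-TZVP//B3LYP-D3(BJ)/def2-SVP in the gas phase: the exo methyl-bearing carbon at oxygen path, 9.3 kcal/mol; the endo methyl-bearing carbon at carbon path, 13.1 kcal/mol, and the endo methyl-bearing carbon at oxygen path, 13.1 kcal/mol, about the same; the exo methyl-bearing carbon at carbon path, 16.4 kcal/mol.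

What do the four transition states look like? Bond orders are Wiberg bond orders in the IAO basis, at B3LYP-D3(BJ)/def2-SVP. For the route through O7-C3 the calculation has C1-C5 at 2.23 Å and O7-C3 at 2.06 Å at the transition state of the endo methyl-bearing carbon at oxygen path, and the optimised structure of its partner has C1-C5 at 2.15 Å and O7-C3 at 2.07 Å at the transition state of the exo methyl-bearing carbon at oxygen path. The two forming bonds have made 38% of their change in bond order on average at the transition state of the endo methyl-bearing carbon at oxygen path, and the two forming bonds have made 40% of their change in bond order on average at the transition state of the exo methyl-bearing carbon at oxygen path. On the balance of the two bonds, at the transition state of the endo methyl-bearing carbon at oxygen path, O7-C3 and C1-C5 are about equally far along, and C1-C5 and O7-C3 are about equally far along at the transition state of the exo methyl-bearing carbon at oxygen path.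

The orientation that forms C1-C3 and O7-C5 has C1-C3 at 2.06 Å and O7-C5 at 2.14 Å at the transition state of the endo methyl-bearing carbon at carbon path. Its exo counterpart comes to C1-C3 at 2.12 Å and O7-C5 at 2.13 Å at the transition state of the exo methyl-bearing carbon at carbon path. The two forming bonds have made 41% of their change in bond order on average at the transition state of the endo methyl-bearing carbon at carbon path, and the two forming bonds have made 39% of their change in bond order on average at the transition state of the exo methyl-bearing carbon at carbon path. Across the four paths, in rising order of the synchronicity at the transition state: the endo methyl-bearing carbon at carbon path, 0.85, and the exo methyl-bearing carbon at carbon path, 0.87, about the same; the endo methyl-bearing carbon at oxygen path, 0.98, and the exo methyl-bearing carbon at oxygen path, 0.98, about the same.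

Where do these saddle points stand along their paths? The transition state of the endo methyl-bearing carbon at oxygen path is early, and the transition state of the exo methyl-bearing carbon at oxygen path is early. In the other orientation, the transition state of the exo methyl-bearing carbon at carbon path is early, while the transition state of the endo methyl-bearing carbon at carbon path is central.

Across the two orientations, the exo methyl-bearing carbon at oxygen path is favoured over the endo methyl-bearing carbon at carbon path, of the paths computed. In numbers, the barrier in electronic energy above the separated molecules at ωB97M-V/def2-TZVP//B3LYP-D3(BJ)/def2-SVP in the gas phase of the endo methyl-bearing carbon at carbon path lies 3.8 kcal/mol above that of the exo methyl-bearing carbon at oxygen path. Between the two paths that form O7-C3, the barrier in electronic energy above the separated molecules at ωB97M-V/def2-TZVP//B3LYP-D3(BJ)/def2-SVP in the gas phase of the exo methyl-bearing carbon at oxygen path lies 3.8 kcal/mol below that of the endo methyl-bearing carbon at oxygen path. Between the two exo paths, the barrier in electronic energy above the separated molecules at ωB97M-V/def2-TZVP//B3LYP-D3(BJ)/def2-SVP in the gas phase of the exo methyl-bearing carbon at oxygen path lies 7.1 kcal/mol below that of the exo methyl-bearing carbon at carbon path.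

The method that supplied the geometries offers its own barriers for the same four structures. The two paths that form O7-C3 come to a barrier on the endo methyl-bearing carbon at oxygen path of 8.3 kcal/mol in electronic energy above the separated molecules at B3LYP-D3(BJ)/def2-SVP in the gas phase and a barrier on the exo methyl-bearing carbon at oxygen path of 3.7 kcal/mol in electronic energy above the separated molecules at B3LYP-D3(BJ)/def2-SVP in the gas phase. Those that form O7-C5 come to a barrier on the endo methyl-bearing carbon at carbon path of 7.3 kcal/mol in electronic energy above the separated molecules at B3LYP-D3(BJ)/def2-SVP in the gas phase and a barrier on the exo methyl-bearing carbon at carbon path of 10.8 kcal/mol in electronic energy above the separated molecules at B3LYP-D3(BJ)/def2-SVP in the gas phase.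

Last come the two products, `C[C@H]1ON(C2CC2)C[C@@H]1C(F)(F)F` and `C[C@@H]1CN(C2CC2)O[C@H]1C(F)(F)F`, each reached by an endo and an exo path. In rising order of the reaction energy in electronic energy between the separate, relaxed molecules of the two sides at ωB97M-V/def2-TZVP//B3LYP-D3(BJ)/def2-SVP in the gas phase: the endo methyl-bearing carbon at oxygen path, -36.5 kcal/mol, and the exo methyl-bearing carbon at oxygen path, -36.5 kcal/mol, about the same; the endo methyl-bearing carbon at carbon path, -35.0 kcal/mol, and the exo methyl-bearing carbon at carbon path, -35.0 kcal/mol, about the same. Does the reaction energy go along with the barrier here?

Among the four paths, in every pair that differs in both, the lower barrier in electronic energy above the separated molecules at ωB97M-V/def2-TZVP//B3LYP-D3(BJ)/def2-SVP in the gas phase goes with the lower reaction energy between the separate, relaxed molecules of the two sides; in two further pairs the barrier differs though the reaction energy does not.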